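How much of the new bond is there at the top of the climb? We start by putting the step on the board: `Fc1c(F)c(F)c(N2C[C:5](=[O+:2][O-:9])C2)c(F)c1F>>Fc1c(F)c(F)c(N2C[C:5]3(C2)[O:9][O:2]3)c(F)c1F`.

As drawn, from left to right, this step is a closure of a carbonyl oxide to a dioxirane.

Let us read the drawing slowly. The left-hand molecule holds a four-membered ring of three carbons and one nitrogen. The nitrogen carries a pentafluorophenyl group. C5 stands opposite the nitrogen, with a methylene group on each side, and it is drawn doubly bonded to O2. O2 bears the formal positive charge, and O9, attached to O2, bears the formal negative charge. On the right, C5 and the two oxygens make up a three-membered ring, and C5 is the one atom shared by the two rings. The two oxygens stay joined to each other throughout. So the drawing asks for one new bond, C5-O9, which closes the small ring. C5-O2 drops to a single bond. The formal charges are gone on the right.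

Before we go on, a word on our terms: by bond order is meant the Wiberg bond order in the IAO basis, by charge the IAO charge, at B3LYP-D3(BJ)/def2-SVP. Now the open questions. What happens to the charges on the two atoms that are about to bond? How long is the new bond at the saddle point, and how far has it come?

Take the charges. The calculation starts from 0.30 e on C5 at the reactant end of the path and -0.44 e on O9. At the saddle point we then read 0.43 e on C5 at the transition state and -0.41 e on O9.

Now the geometry. The optimised saddle point has C5-O9 measuring 1.97 Å. The finished ring has C5-O9 measuring 1.37 Å at the product end of the path.

What about the bond orders? At the saddle point we find C5-O9 with a bond order of 0.38 at the transition state, alongside C5-O2 with a bond order of 1.42. C5-O9 stands at 11% of its change in bond order. That gives us the place on the path: the transition state is early. As for its course, the path runs in one stage.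

That leaves the energies, and how high the climb is. For these, here the level is PBE0-D3(BJ)/def2-TZVP//B3LYP-D3(BJ)/def2-SVP in the gas phase, energies are told in electronic energy and a barrier is measured from the reactant at its lowest located minimum, save where something else is named. The calculation gives an 18.5 kcal/mol barrier at PBE0-D3(BJ)/def2-TZVP//B3LYP-D3(BJ)/def2-SVP in the gas phase, in electronic energy, above the reactant at its lowest located minimum.

And where does the step end? With the three-membered ring closed, we arrive at a reaction energy of -27.2 kcal/mol at PBE0-D3(BJ)/def2-TZVP//B3LYP-D3(BJ)/def2-SVP in the gas phase, in electronic energy, between the reactant and the product, each at its lowest located minimum.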